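Start with what sits around the reacting atoms in this drawing: `C/[C:4](C1OCCO1)=[S+:1]\[O-:7].O=C[CH:6]=[CH2:5]>>C[C@@:4]1(C2OCCO2)[S:1][O:7][CH2:5][C@@H:6]1C=O`. C4 carries a methyl group and a five-membered ring with two oxygens, and a double bond joins it to S1. S1 bears a formal positive charge and holds O7, which bears a formal negative charge. On the other molecule, C6 carries the aldehyde group, and C5 is a bare methylene end.

As drawn, from left to right, this step is a 1,3-dipolar cycloaddition of a sulfine (a thiocarbonyl oxide) to an alkene.

Which bonds must change? C4-C6 forms and O7-C5 forms. C4-S1 drops to a single bond, and C6-C5 drops to a single bond. Count the product ring and you find five atoms: C4, S1, O7, C5 and C6. The transition state is endo, with the aldehyde's carbonyl group s-trans to the reacting C6-C5 double bond.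

What barrier would you look for from the structures alone? The forecaster reasoned that both partners are neutral and moderately polarized. The forecaster judged the sulfine a relatively stabilized dipole with a delocalized sulfur-oxygen bond. The forecaster expected the methyl group and the ring on C4 to make a quaternary centre of that carbon. It expected a barrier a little above that of a dipole with less around its carbon.

And the energy of the whole step? The forecaster reasoned that trading two pi bonds for two sigma bonds should pay well. The forecaster expected a step that runs downhill, with the gain tempered by the weak sulfur-oxygen single bond in a small ring and by the quaternary carbon.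

Now fix what you are counting. What follows is electronic energy at ωB97M-V/def2-TZVP on geometries from B3LYP-D3(BJ)/def2-SVP in the gas phase wherever nothing else is named, with each barrier counted from the separated molecules.

How high is the climb, then? The calculation arrives at a 19.7 kcal/mol barrier in electronic energy above the separated molecules at ωB97M-V/def2-TZVP//B3LYP-D3(BJ)/def2-SVP in the gas phase. The blind forecast of 17.0 kcal/mol for the barrier in electronic energy above the separated molecules at ωB97M-V/def2-TZVP//B3LYP-D3(BJ)/def2-SVP in the gas phase lies 2.7 kcal/mol under the calculated value.

Now keep the geometries and change only the level. On the geometries optimised at B3LYP-D3(BJ)/def2-SVP, the saddle point's and those of the minima on both sides, the barrier in electronic energy above the separated molecules in the gas phase comes to 7.9 kcal/mol at B3LYP-D3(BJ)/def2-SVP, 18.1 kcal/mol at B3LYP/6-31G(d), 13.0 kcal/mol at M06-2X/6-311+G(d,p), 16.6 kcal/mol at ωB97X-D/6-311+G(d,p) and 19.7 kcal/mol at ωB97M-V/def2-TZVP.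

How far does each of these sit from the geometry's own level? In electronic energy in the gas phase, the change from B3LYP-D3(BJ)/def2-SVP to B3LYP/6-31G(d)//B3LYP-D3(BJ)/def2-SVP raises the barrier, counted from the separated molecules, by 10.2 kcal/mol. Next, in electronic energy in the gas phase, the change from B3LYP-D3(BJ)/def2-SVP to M06-2X/6-311+G(d,p)//B3LYP-D3(BJ)/def2-SVP raises the barrier, counted from the separated molecules, by 5.2 kcal/mol. Then, in electronic energy in the gas phase, the change from B3LYP-D3(BJ)/def2-SVP to ωB97X-D/6-311+G(d,p)//B3LYP-D3(BJ)/def2-SVP raises the barrier, counted from the separated molecules, by 8.8 kcal/mol.

Where does the step lead? The path ends with a -21.5 kcal/mol reaction energy in electronic energy between the minima at the two ends of the path at ωB97M-V/def2-TZVP//B3LYP-D3(BJ)/def2-SVP in the gas phase. The same path also shows a -25.0 kcal/mol reaction energy in electronic energy between the minima at the two ends of the path at B3LYP-D3(BJ)/def2-SVP in the gas phase. The two sides carry a -31.0 kcal/mol reaction energy in electronic energy between the separate, relaxed molecules of the two sides at ωB97M-V/def2-TZVP//B3LYP-D3(BJ)/def2-SVP in the gas phase. The blind forecast of -22.0 kcal/mol for the reaction energy in electronic energy between the separate, relaxed molecules of the two sides at ωB97M-V/def2-TZVP//B3LYP-D3(BJ)/def2-SVP in the gas phase lies 9.0 kcal/mol over the calculated value.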